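`CC(=O)OC[C@@:2]1(C(F)(F)F)[CH2:7][C:6](=O)[O:5]1`

Which bonds have to be made and broken among C2, O5, C6 and C7 can be read from the reaction as drawn: `CC(=O)OC[C@@:2]1(C(F)(F)F)[CH2:7][C:6](=O)[O:5]1>>CC(=O)OC[C:2](C(F)(F)F)=[CH2:7].O=[C:6]=[O:5]`. As drawn, from left to right, this step is a loss of carbon dioxide from a beta-lactone ([2+2] cycloreversion to an alkene). The starting molecule is built around a four-membered ring of C2, C7, C6 and O5. C6 is the carbonyl carbon of the ring: it carries a double bond to an oxygen outside the ring and single bonds to O5 and C7. O5 is the ring oxygen, joined to C6 and C2, and these two bonds make the ring a cyclic ester. C7 is a methylene with two hydrogens, joined to C2 and C6. C2 carries four different groups and no hydrogen: O5, C7, a trifluoromethyl group and a methylene bonded to the oxygen of an acetate ester. C2 is the one stereocentre in the molecule. The acetate holds a second carbonyl group, outside the ring, and it has no bond on the list of changes. Two bonds break in this step, C7-C6 and C2-O5, and these two ring bonds share no atom. The other two ring bonds stay in place: C7-C2 rises to a double bond, and O5-C6 rises to a double bond. Each pair of labelled atoms bonded in the products is already bonded in the ring. The alkene now has a double bond between C2 and C7: C7 is a methylene end, and C2 bears the trifluoromethyl group and the methylene of the acetate chain, with its stereocentre gone. The second product is carbon dioxide, where C6 bears O5 and the former carbonyl oxygen, each by a double bond. B3LYP-D3(BJ)/def2-SVP for energies, geometries and harmonic frequencies alike, an ideal gas at 298.15 K and 1 atm; in this class one molecule passes through the saddle point, and barriers count from the reactant at its lowest located minimum. Added here are the changes in zero-point energy and thermal enthalpy and the entropy term, which is minus the temperature times the change in entropy. This reaction's barrier: 42.1 kcal/mol in electronic energy, 37.6 kcal/mol in free energy; the correction is -4.5 kcal/mol. The entropy term alone comes to -2.1 kcal/mol: a single molecule keeps its translation and nearly all its rotation on the way to the saddle point. Four in five of 170 counted reactions of the class show a correction from -3.4 kcal/mol to -2.3 kcal/mol, median -2.9 kcal/mol; here it lies under that range. Taking 2.9 kcal/mol off the electronic barrier of each of these reactions gave the one in free energy to within 0.6 kcal/mol in at least four cases in five: the margin to keep. Here: 42.1 kcal/mol less 2.9 kcal/mol leaves 39.2 kcal/mol, against 37.6 kcal/mol computed: 1.6 kcal/mol apart, outside the margin.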